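`C[C:6]#[N+:5][C-:3](Oc1ccccc1)[CH:7]=[CH2:9]`

Right, the structures. C3 carries the formal negative charge, a phenoxy group and a vinyl group. In that vinyl group C7 is the inner carbon, joined to C3, and C9 is the terminal methylene. N5 carries the formal positive charge and is bonded to C3. C6 is the next atom along from N5, tied to it by a triple bond, and C6 also carries a methyl group. I write the chain out: C6, N5, C3, C7, C9. Its two ends are C6 and C9. Now the step as drawn: `C[C:6]#[N+:5][C-:3](Oc1ccccc1)[CH:7]=[CH2:9]>>C[C:6]1=[N:5][C:3](Oc2ccccc2)=[CH:7][CH2:9]1`

I read the right side. C6 and C9 are now bonded. C6-C9 forms, and it is the one new bond. C7-C9 drops to a single bond. C3-C7 rises to a double bond. The triple bond at N5 is drawn double on the right, and both formal charges are gone. C9 stays a methylene, now inside the ring. The phenoxy group stays on C3. The methyl group stays on C6. The new ring has five members. I count them again, and I commit to that.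

The step drawn here, read from left to right, is a 1,5-electrocyclisation of a C-vinyl nitrile ylide.

I have the bonds. Now I want the energies, and I walk from the reactant end. I fix my conventions here. What follows is electronic energy at B3LYP-D3(BJ)/def2-SVP in the gas phase wherever nothing else is named, with each barrier counted from the minimum at the reactant end of the path. For the bonds, the bond orders are of Wiberg's kind, in the IAO basis. The path has a single stage.

Where does the transition state lie? The transition state comes at 34% of the stretch of the path in which the bonds change. At that spot I look at C6-C9. 34% into the stretch of the path in which the bonds change, the electronic energy at B3LYP-D3(BJ)/def2-SVP in the gas phase stands at 10.2 kcal/mol above the minimum at the reactant end of the path; C6-C9 is 2.48 Å long (bond order 0.31).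

How high is the barrier? The climb comes out as a barrier of 10.2 kcal/mol in electronic energy above the minimum at the reactant end of the path at B3LYP-D3(BJ)/def2-SVP in the gas phase, beside a barrier of 8.0 kcal/mol in electronic energy above the minimum at the reactant end of the path at ωB97M-V/def2-TZVP//B3LYP-D3(BJ)/def2-SVP in the gas phase.

How far has the bond change come at that saddle point? Judged by how far the bond change has come at the transition state, 24% (under 40% early, over 60% late), the transition state is early; the per cent of the stretch says where it lies on the way, which is another measure.

Where on the stretch does C6-C9 stand at the midpoint of its change? C6-C9 reaches half of its change at 54% of the stretch of the path in which the bonds change.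

I stay with C6-C9 and move on along the path. 95% into the stretch of the path in which the bonds change, the electronic energy at B3LYP-D3(BJ)/def2-SVP in the gas phase stands at 29.7 kcal/mol below the minimum at the reactant end of the path; C6-C9 is 1.71 Å long (bond order 0.94).

At 95% of that stretch the path is not yet at its end: the energy there lies 15.5 kcal/mol above the minimum at the product end of the path.

The step as a whole has a -45.2 kcal/mol reaction energy in electronic energy between the minima at the two ends of the path at B3LYP-D3(BJ)/def2-SVP in the gas phase. With the geometries unchanged, a better level, ωB97M-V/def2-TZVP, gives this step a reaction energy of -53.6 kcal/mol.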